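`O=[S:6]1(=O)[CH2:1][CH:9]=[CH:7][CH:5]=[C:10](Cl)[CH2:4]1>>O=[S:6]=O.Cl[C:10](/[CH:5]=[CH:7]\[CH:9]=[CH2:1])=[CH2:4]`

`O=[S:6]1(=O)[CH2:1][CH:9]=[CH:7][CH:5]=[C:10](C(F)(F)F)[CH2:4]1>>O=[S:6]=O.FC(F)(F)[C:10](/[CH:5]=[CH:7]\[CH:9]=[CH2:1])=[CH2:4]`

As drawn, from left to right, either reaction is a cheletropic loss of sulfur dioxide from a 2,7-dihydrothiepine 1,1-dioxide to a hexa-1,3,5-triene whose middle double bond is cis along the chain.

The chloro member and the trifluoromethyl member share one skeleton: a seven-membered ring of six carbons and one sulfur, and the sulfur carries two oxygens. Walking round the ring from S6, C1 is a methylene carbon bonded to C9. C9 and C7 share a double bond, and C7 is joined by a single bond to C5. C5 and C10 share the other double bond, and C10 is joined to C4, a methylene carbon bonded to S6. In both members two bonds break, C1-S6 and C4-S6, and no new bond forms between separate atoms. Along the carbon chain, C1-C9 rises to a double bond, C7-C5 rises to a double bond and C10-C4 rises to a double bond, while C9-C7 drops to a single bond and C5-C10 drops to a single bond. The one change between the members is the group on C10: a chlorine atom in the chloro member, a trifluoromethyl group in the trifluoromethyl member. C10 keeps that group and holds no bond to sulfur, and it stands next to C4, one of the two carbons that part from S6. The products are sulfur dioxide and an open triene with methylene ends at C1 and C4.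

Each structure is the one optimised in the gas phase, and the solvent model is laid on it by a single point; two barriers that lie 1.0 kcal/mol or less apart count as too close to call; a barrier means, for both members, the height above the reactant at its lowest located minimum; all barriers here are electronic energies from one level, B3LYP-D3(BJ)/def2-SVP. In the gas phase one finds a barrier of 19.6 kcal/mol for the chloro member and of 20.7 kcal/mol for the trifluoromethyl member; the gap is 1.1 kcal/mol, and the lower barrier is the chloro member's. In a conductor-like polarizable continuum model of toluene, the chloro member has a barrier of 20.2 kcal/mol and the trifluoromethyl member one of 21.7 kcal/mol, a gap of 1.5 kcal/mol with the chloro member as the lower. With the change of medium the chloro member's barrier moves by +0.6 kcal/mol and the trifluoromethyl member's by +1.0 kcal/mol; the gap between the two, counted as the trifluoromethyl member's barrier less the chloro member's, changes from +1.1 kcal/mol to +1.5 kcal/mol, by 0.4 kcal/mol. Over 128 counted pairs, made of 92 reactions of this class, the same change of medium moves a barrier by 0.7 kcal/mol in the median and a pair's gap by 0.1 kcal/mol, sizes without sign; eight of ten gaps move by 0.3 kcal/mol or less; among the 67 pairs with a called gap in the gas phase the order is the same in the conductor-like model of toluene for 61, the other way round for none and too close to call for 6; this pair is among those counted. Where a further pair of the class comes in, the estimate of the gap in the conductor-like model of toluene is the gap in the gas phase, to within 0.3 kcal/mol in eight cases of ten; a barrier by itself moves by 0.7 kcal/mol in the median, at least twice as far as a gap (0.1 kcal/mol); what is counted is how the change of medium carries through a pair, not the error of the continuum model. Here the gap moves by 0.4 kcal/mol and so lies beyond the 0.3 kcal/mol that eight of ten keep; and the order stands: the lower barrier is the chloro member's in the gas phase and in the conductor-like model of toluene.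

How often such an estimate holds was counted on some computed cases of the class; for further cases it may hold less often.

On the same geometries the more reliable ωB97M-V/def2-TZVP gives gas-phase barriers of 36.2 kcal/mol for the chloro member and 37.5 kcal/mol for the trifluoromethyl member.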